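The azide `COC(=O)C[N:4]=[N+:7]=[N-:8]` carries a methylene group on N4, and this methylene group bears a methyl ester group. N7 stands in the middle of the azide chain with a formal positive charge, N8 at its end with a formal negative charge, and neither has a substituent. The nitrile `CCS(=O)(=O)[C:9]#[N:3]` has a sulfonyl group on C9, with an ethyl group on the sulfur atom, and N3 is the terminal atom of the triple bond. The sulfur atom is bonded directly to C9; the carbonyl carbon of the ester group stands one methylene group away from N4. The step as drawn is `COC(=O)C[N:4]=[N+:7]=[N-:8].CCS(=O)(=O)[C:9]#[N:3]>>CCS(=O)(=O)[c:9]1[n:4](CC(=O)OC)[n:7][n:8][n:3]1`. As drawn, from left to right, this step is a 1,3-dipolar cycloaddition of an organic azide to a nitrile. No bond is drawn as breaking, and two bonds form, N4-C9 and N8-N3. The product `CCS(=O)(=O)[c:9]1[n:3][n:8][n:7][n:4]1CC(=O)OC` has a ring of five atoms. The azide brings N4, N7 and N8 into this ring, and the nitrile brings C9 and N3. There N4 is joined to C9 and N7, N8 to N7 and N3, and N3 to C9, while C9 keeps the sulfonyl group and N4 keeps the methylene group.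

Throughout, barriers are counted from the complex of the two partners; unless something else is named they are given in electronic energy, in the gas phase, at B3LYP-D3(BJ)/def2-SVP. Likewise, by bond order is meant the Wiberg bond order in the IAO basis, by charge the IAO charge. The path runs in one stage. Where along the path does the transition state lie? The transition state lies at 37% of the stretch of the path in which the bonds change. The atoms to look at there are N4 and C9 on one side, N8 and N3 on the other. 37% into the stretch of the path in which the bonds change, the electronic energy at B3LYP-D3(BJ)/def2-SVP in the gas phase stands at 14.6 kcal/mol above the complex of the two partners; N4-C9 is 1.84 Å long (bond order 0.45), N8-N3 is 2.34 Å long (0.25). How far have the two forming bonds come in bond order at the transition state? The two forming bonds have made 27% of their change in bond order at the transition state, on average: by that measure (under 40% early, over 60% late) it is early; where it lies on the way, in per cent of the stretch, is another measure. How high is the barrier on this path? The calculation gives a barrier in electronic energy above the complex of the two partners at B3LYP-D3(BJ)/def2-SVP in the gas phase that comes to 14.6 kcal/mol. Beside it stands a barrier in electronic energy above the complex of the two partners at ωB97M-V/def2-TZVP//B3LYP-D3(BJ)/def2-SVP in the gas phase that comes to 19.3 kcal/mol.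

Turning to the stretch beyond the barrier, the pairs to look at are again N4 with C9 and N8 with N3. 97% into the stretch of the path in which the bonds change, the electronic energy at B3LYP-D3(BJ)/def2-SVP in the gas phase stands at 24.9 kcal/mol below the complex of the two partners; N4-C9 is 1.37 Å long (bond order 1.19), N8-N3 is 1.47 Å long (1.15). The point at 97% of that stretch is not the path's end: its energy stands 7.8 kcal/mol above the minimum at the product end of the path. The step has a -32.7 kcal/mol reaction energy in electronic energy between the minima at the two ends of the path at B3LYP-D3(BJ)/def2-SVP in the gas phase.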